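`C=C[C:6]#[N+:1][O-:2].CC(C)N(C)[C:9]#[N:8]`

Two bonds have to be made in this step, C6-N8 and O2-C9. The drawing calls for no bond to be cut outright: C6-N1, N8-C9 and N1-O2 all link the same atoms in the ring that results. The reaction as drawn is `C=C[C:6]#[N+:1][O-:2].CC(C)N(C)[C:9]#[N:8]>>C=C[c:6]1[n:1][o:2][c:9](N(C)C(C)C)[n:8]1`.

As drawn, from left to right, this step is a 1,3-dipolar cycloaddition of a nitrile oxide to a nitrile.

In `C=C[C:6]#[N+:1][O-:2]`, C6 is the carbon of a carbon-nitrogen triple bond and carries a vinyl group. N1 bears the formal positive charge and O2 the formal negative one. The three atoms C6, N1 and O2 make a chain, and its two ends are the atoms that take up new partners. In `CC(C)N(C)[C:9]#[N:8]`, N8 and C9 make up the cyano group, and C9 carries an amino nitrogen with a methyl and an isopropyl group on it. C6 bonds to N8, the nitrogen of the cyano group, and O2 bonds to C9, its carbon. The drawn product `C=C[c:6]1[n:1][o:2][c:9](N(C)C(C)C)[n:8]1` has a five-membered ring that runs C6, N1, O2, C9, N8, with the vinyl group still on C6 and the amino group still on C9.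

Three matters are open: the height of the barrier, the place of the transition state on the path, and the order in which the two new bonds change. Barriers are counted from the complex of the two partners; unless something else is named they are given in electronic energy, in the gas phase, at B3LYP-D3(BJ)/def2-SVP. In what comes next, by bond order is meant the Wiberg bond order in the IAO basis.

Two pairs of atoms are worth watching along the path, C6 with N8 and O2 with C9: at 2% of the stretch of the path in which the bonds change the electronic energy at B3LYP-D3(BJ)/def2-SVP in the gas phase is 11.6 kcal/mol above the complex of the two partners, with C6-N8 at 2.35 Å (bond order 0.08), O2-C9 at 2.63 Å (0.05).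

How high is the barrier? The calculation finds a barrier in electronic energy above the complex of the two partners at B3LYP-D3(BJ)/def2-SVP in the gas phase that comes to 16.4 kcal/mol. Beside it stands a barrier in electronic energy above the complex of the two partners at ωB97M-V/def2-TZVP//B3LYP-D3(BJ)/def2-SVP in the gas phase that comes to 18.3 kcal/mol.

Where does the transition state lie on the path? The transition state comes at 25% of the stretch of the path in which the bonds change. How far have the two forming bonds come there? The two forming bonds have made 20% of their change in bond order at the transition state, on average: by that measure (under 40% early, over 60% late) it is early; where it lies on the way, in per cent of the stretch, is another measure.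

Do C6-N8 and O2-C9 change together or one after the other? Along the path O2-C9 lags behind C6-N8. In the calculation, C6-N8 is half changed at 41% of the stretch of the path in which the bonds change, and O2-C9 is half changed at 67% of that stretch. The path has a single stage.

Again the atoms to look at are C6, N8, O2 and C9: at 99% of the stretch of the path in which the bonds change the electronic energy at B3LYP-D3(BJ)/def2-SVP in the gas phase is 41.7 kcal/mol below the complex of the two partners, with C6-N8 at 1.39 Å (bond order 1.18), O2-C9 at 1.47 Å (1.00).

At 99% of that stretch the path is not yet at its end: the energy there lies 11.9 kcal/mol above the minimum at the product end of the path. The calculation gives a reaction energy in electronic energy between the minima at the two ends of the path at B3LYP-D3(BJ)/def2-SVP in the gas phase that comes to -53.6 kcal/mol.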